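How far does the computed barrier of a step like this one depend on the kind of calculation, and what do I allow for on the next one?

Start with the drawing: `O=C(C(F)(F)F)[c:7]1nc[cH:6][n:5][n:1]1.CCOC(=O)C[C:9]#[CH:2]>>CCOC(=O)C[c:9]1[cH:6]cn[c:7](C(=O)C(F)(F)F)[cH:2]1.[N:5]#[N:1]`. On the left stands a six-membered ring with three nitrogens, a triazine, and a trifluoroacetyl group sits on its carbon C7. C7 lies between N1 and an unlabelled ring nitrogen. Across the ring, C6 carries one hydrogen and is bonded to N5 and to the remaining ring carbon. N1 and N5 are neighbours. The partner is a terminal alkyne: C2 carries a hydrogen, and C9 carries a methylene group that leads to an ethyl ester group.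

As drawn, from left to right, this step is a Diels-Alder reaction of a triazine or pyridazine with an alkyne in which dinitrogen leaves in the same kinetic step. From the saddle point the path followed at this level leads down to the aromatic ring and dinitrogen and passes the bicyclic adduct's geometry without stopping at a minimum.

Two bonds form, C7-C2 and C6-C9, and each joins a ring carbon of the triazine to one end of the alkyne. Two bonds break, C7-N1 and N5-C6, and these release N1 and N5 as dinitrogen, with a triple bond between them. The triple bond between C2 and C9 becomes a ring bond of the new aromatic product. What is new in that product is a six-membered pyridine ring, made of C7, C2, C9, C6 and the two ring atoms that stayed unlabelled. C7 now bears the trifluoroacetyl group beside the ring nitrogen, C2 its hydrogen, C9 the methylene group with the ester, and C6 its hydrogen.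

Barriers from the separated molecules, in electronic energy, in the gas phase, on geometries optimised at B3LYP-D3(BJ)/def2-SVP. 13.8 kcal/mol at B3LYP-D3(BJ)/def2-SVP, 18.5 kcal/mol at ωB97M-V/def2-TZVP: this step's barrier moves by +4.7 kcal/mol between the two. The moves of 296 steps computed alike in its class have the median +4.1 kcal/mol; eight of ten moves range from +3.0 kcal/mol to +6.4 kcal/mol: this step lies inside that span. Take the barrier at B3LYP-D3(BJ)/def2-SVP of a next step computed alike and add the median of its class; the barrier at ωB97M-V/def2-TZVP should lie within 2.3 kcal/mol of that: of the steps counted, eight of ten or more bear that out. Left as they are, this step's two barriers are 4.7 kcal/mol apart; adding the median gives 17.9 kcal/mol and leaves 0.6 kcal/mol: within the allowance. This step does not belong to the 296 steps counted.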